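The one bond that has to be made in `C/[CH:7]=[CH:9]/[CH-:5][N+:8](C1CCCC1)=[CH2:2]>>C[C@H:7]1[CH2:2][N:8](C2CCCC2)[CH:5]=[CH:9]1` is C2-C7, and no bond has to break outright. The step drawn here, read from left to right, is a 1,5-electrocyclisation of a C-vinyl azomethine ylide. The chain runs C2, N8, C5, C9, C7, so joining its two ends closes a ring. C7 carries the methyl group, C2 is a methylene carbon, and N8 carries the cyclopentyl group. Beside the closing of C2-C7, N8-C2 drops to a single bond, C9-C7 drops to a single bond, and C5-C9 rises to a double bond. The drawn reactant has a positive formal charge on N8 and a negative one on C5; the drawn product has neither. The product is a neutral molecule with a five-membered ring.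

How high is the saddle point between these two structures? And which of the numbers that can be quoted for it deserves the name of the barrier?

To fix the reference, what follows is electronic energy at ωB97M-V/def2-TZVP on geometries from B3LYP-D3(BJ)/def2-SVP in the gas phase, with each barrier counted from the reactant at its lowest located minimum, wherever nothing else is named. The calculation finds a barrier of 9.0 kcal/mol at ωB97M-V/def2-TZVP//B3LYP-D3(BJ)/def2-SVP in the gas phase, in electronic energy, above the reactant at its lowest located minimum for this step. The kinds of energy that come next all belong to this one saddle point.

Zero-point energy is the term to bring in at this stage, and with it the step shows a barrier of 9.2 kcal/mol at ωB97M-V/def2-TZVP//B3LYP-D3(BJ)/def2-SVP in the gas phase, in electronic energy with zero-point energy, above the reactant at its lowest located minimum. The enthalpy of activation is the enthalpy of the transition state minus the enthalpy of the reactant, the electronic difference plus zero-point and thermal energy. For this step the calculation arrives at a barrier of 8.5 kcal/mol at ωB97M-V/def2-TZVP//B3LYP-D3(BJ)/def2-SVP in the gas phase, in enthalpy, above the reactant at its lowest located minimum. At B3LYP-D3(BJ)/def2-SVP in the gas phase, enthalpy in place of electronic energy moves the barrier, counted from the reactant at its lowest located minimum, by 0.5 kcal/mol: the two values count as about the same.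

Free energy comes next, and the harmonic treatment yields a barrier of 9.9 kcal/mol at ωB97M-V/def2-TZVP//B3LYP-D3(BJ)/def2-SVP in the gas phase, in free energy (harmonic, 1 atm), above the reactant at its lowest located minimum. With the low modes after Grimme, the step has a barrier of 9.9 kcal/mol at ωB97M-V/def2-TZVP//B3LYP-D3(BJ)/def2-SVP in the gas phase, in free energy (low modes after Grimme, 1 atm), above the reactant at its lowest located minimum. The change of standard state then brings a barrier of 9.9 kcal/mol at ωB97M-V/def2-TZVP//B3LYP-D3(BJ)/def2-SVP in the gas phase, in free energy (harmonic, 1 M), above the reactant at its lowest located minimum and a barrier of 9.9 kcal/mol at ωB97M-V/def2-TZVP//B3LYP-D3(BJ)/def2-SVP in the gas phase, in free energy (low modes after Grimme, 1 M), above the reactant at its lowest located minimum. At B3LYP-D3(BJ)/def2-SVP in the gas phase, free energy (low modes after Grimme, 1 M) in place of electronic energy moves the barrier, counted from the reactant at its lowest located minimum, by 0.9 kcal/mol: the two values count as about the same.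

What remains is where the step leads: the ring with C5-C9 as its double bond and with the formal charges gone. The step has a -43.4 kcal/mol reaction energy at ωB97M-V/def2-TZVP//B3LYP-D3(BJ)/def2-SVP in the gas phase, in electronic energy, between the minima at the two ends of the path. It also shows a -35.6 kcal/mol reaction energy at B3LYP-D3(BJ)/def2-SVP in the gas phase, in electronic energy, between the minima at the two ends of the path.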